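How do these two molecules join up, and what does the climb to the product look like?

Let us begin with the drawing itself, because a good deal can be read from it: `COC(=O)[CH:1]=[N+:3]=[N-:4].C[C:7](C1CC1)=[S:9]>>COC(=O)[C@H:1]1[N:3]=[N:4][C@@:7](C)(C2CC2)[S:9]1`. Partner A is `COC(=O)[CH:1]=[N+:3]=[N-:4]`, which bears C1, N3 and N4, and partner B is `C[C:7](=[S:9])C1CC1`, which bears C7 and S9. Look at the atoms that react. C1 carries one hydrogen and the ester group, and it is joined to N3, which is joined in turn to the end nitrogen N4. As drawn, N3 bears a positive formal charge and N4 a negative one. C7 carries a methyl group and a cyclopropyl group, and its double bond goes to S9.

Now compare the two sides. Two new bonds form, C1-S9 and N4-C7. C1-N3 drops to a single bond, and so does S9-C7. The product is a ring of five atoms. The step drawn here, read from left to right, is a 1,3-dipolar cycloaddition of a diazo compound to a thiocarbonyl group.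

That leaves several open questions, so let us take them in turn. Do C1-S9 and N4-C7 take shape in one stage, or does one bond come first? Where between the two ends of the path does the transition state lie? Which partner gives electrons? And what does all of this cost?

Start with the geometry. The optimised transition state has lengths of 2.42 Å for C1-S9 and 2.13 Å for N4-C7 at the transition state. The product has C1-S9 measuring 1.83 Å at the product end of the path and N4-C7 measuring 1.48 Å. To say how far each bond has come, we need one definition: by bond order is meant the Wiberg bond order in the IAO basis, by charge the IAO charge, at B3LYP-D3(BJ)/def2-SVP. At the saddle point the calculation has C1-S9 with a bond order of 0.36 at the transition state and N4-C7 with a bond order of 0.37. The bonds already present stand at C1-N3 with a bond order of 1.27, S9-C7 with a bond order of 1.43 and N3-N4 with a bond order of 2.26. C1-S9 and N4-C7 are about equally far along at the transition state. As for the timing, along the path C1-S9 and N4-C7 change together, and along the path the bonds change in one stage. The two forming bonds have made 37% of their change in bond order on average at the transition state. This is an early transition state.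

Next, the direction of electron flow. Partner A has given up 0.09 e of charge at the transition state, and partner B has taken up 0.09 e of charge at the transition state.

Now we can turn to energies: energies are given in electronic energy at PBE0-D3(BJ)/def2-TZVP//B3LYP-D3(BJ)/def2-SVP in the gas phase, unless something else is named, and a barrier is counted from the complex of the two partners. What does it cost to bend each partner into shape? The electronic distortion energy of partner B at B3LYP-D3(BJ)/def2-SVP in the gas phase, 6.9 kcal/mol, is smaller than that of partner A, 20.4 kcal/mol. Against this cost stands an electronic interaction energy of -20.3 kcal/mol between the two distorted partners at the transition state at B3LYP-D3(BJ)/def2-SVP in the gas phase.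

How high is the barrier, then? The calculation gives a barrier in electronic energy above the complex of the two partners at PBE0-D3(BJ)/def2-TZVP//B3LYP-D3(BJ)/def2-SVP in the gas phase that comes to 14.4 kcal/mol.

And where does the step end? The path closes with a reaction energy of -18.4 kcal/mol in electronic energy between the minima at the two ends of the path at PBE0-D3(BJ)/def2-TZVP//B3LYP-D3(BJ)/def2-SVP in the gas phase.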